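The 2-oxocyclohexyl member: `CS[C:5](=[S:8])[O:6][C@@H:9]1C(=O)CCC[CH2:7]1>>CS[C:5]([SH:8])=[O:6].O=C1CCC[CH:7]=[CH:9]1`. The 3,3,3-trifluoropropyl member: `CS[C:5](=[S:8])[O:6][CH2:9][CH2:7]C(F)(F)F>>CS[C:5]([SH:8])=[O:6].FC(F)(F)[CH:7]=[CH2:9]`. The two reactions drawn here belong to one class: read from left to right, each is a Chugaev elimination.

Both reactants share one xanthate core: C5 carries a methylthio group, a double bond to S8 and a single bond to O6, and O6 is joined to the carbon C9. C9 is bonded to C7, and C7 carries the hydrogen H7. In both reactions H7-S8 forms, H7-C7 breaks and C9-O6 breaks; C7-C9 rises to a double bond, O6-C5 rises to a double bond and C5-S8 drops to a single bond. The reacting atoms H7, S8, C5, O6, C9 and C7 form a ring of six atoms at the transition state. The one group changed is the group on O6. In the 2-oxocyclohexyl member it is a cyclohexanone ring attached through C9: the ketone carbonyl carbon stands directly on C9, and C7 is the other ring neighbour of C9. In the 3,3,3-trifluoropropyl member C9 is a methylene carbon, and the trifluoromethyl group stands directly on C7. Each reaction gives the same sulfur product, in which C5 bears the methylthio group, a double bond to O6 and the thiol sulfur S8. The alkene product is cyclohexenone from the 2-oxocyclohexyl member and trifluoropropene from the 3,3,3-trifluoropropyl member.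

The geometries come from B3LYP-D3(BJ)/def2-SVP for both levels; no lower barrier is named where the two lie within 1.0 kcal/mol; all barriers here are electronic energies in the gas phase; the two barriers have the same kind of zero: the reactant at its lowest located minimum. For the 2-oxocyclohexyl member the barrier at B3LYP-D3(BJ)/def2-SVP is 37.7 kcal/mol, for the 3,3,3-trifluoropropyl member it is 41.1 kcal/mol; the 2-oxocyclohexyl member's is the lower by 3.4 kcal/mol. At ωB97M-V/def2-TZVP, the 2-oxocyclohexyl member has a barrier of 44.6 kcal/mol and the 3,3,3-trifluoropropyl member one of 46.7 kcal/mol; between the two lies a gap of 2.1 kcal/mol, the 2-oxocyclohexyl member being the lower. The 2-oxocyclohexyl member's barrier moves by +6.9 kcal/mol from B3LYP-D3(BJ)/def2-SVP to ωB97M-V/def2-TZVP, the 3,3,3-trifluoropropyl member's by +5.6 kcal/mol: the gap (the 3,3,3-trifluoropropyl member's barrier less the 2-oxocyclohexyl member's) goes from +3.4 kcal/mol to +2.1 kcal/mol and so moves by 1.3 kcal/mol. With 74 pairs of 90 reactions of this class counted, by size, the median move is 6.0 kcal/mol for a barrier and 0.6 kcal/mol for a gap, and eight gaps of ten move by 1.2 kcal/mol or less; where the gap is called at B3LYP-D3(BJ)/def2-SVP, in 55 pairs, the order holds at ωB97M-V/def2-TZVP in 45, turns in none and is too close to call in 10; this pair is one of those counted. Turning to a further pair of the class, take the gap at B3LYP-D3(BJ)/def2-SVP as the estimate of the gap at ωB97M-V/def2-TZVP, usually to within 1.2 kcal/mol; a single barrier is another matter: its median move, 6.0 kcal/mol, is at least twice the gap's, 0.6 kcal/mol; how true either level is lies outside these numbers. With 1.3 kcal/mol, the move of this pair's gap lies beyond the allowance of 1.2 kcal/mol; the pair's order holds: the 2-oxocyclohexyl member has the lower barrier at B3LYP-D3(BJ)/def2-SVP and at ωB97M-V/def2-TZVP.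

How often such an estimate holds was counted on some computed cases of the class; for further cases it may hold less often.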